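Start with the bonds you have to make in `CC[N+:5](=[CH2:6])[O-:9].COc1cccc([C:4]#[CH:1])c1>>CC[N:5]1[CH2:6][C:4](c2cccc(OC)c2)=[CH:1][O:9]1`: C6-C4 and O9-C1. Nothing on that drawing has to break outright. Compare the two sides, though, and you see that C6-N5 is drawn double on the left and single on the right, while C4-C1 is drawn triple on the left and double on the right. As drawn, from left to right, this step is a 1,3-dipolar cycloaddition of a nitrone to an alkyne.

Now take the partners one at a time. In `CC[N+:5](=[CH2:6])[O-:9]` you have an ethyl group on N5, and N5 carries the positive charge. C6 is a methylene end, and O9 carries the negative charge. In `COc1cccc([C:4]#[CH:1])c1` a benzene ring with a methoxy group stands on C4, and C1 is the terminal carbon with its hydrogen. What do you get when you join C6 to C4 and O9 to C1? You get `CC[N:5]1[CH2:6][C:4](c2cccc(OC)c2)=[CH:1][O:9]1`, a five-membered ring that runs N5, C6, C4, C1, O9 and back to N5, with the benzene ring still on C4. So much you can read from the structures. From here on you need the calculation, and two conventions go with it. The setting, unless another is named: electronic energy, B3LYP-D3(BJ)/def2-SVP, the gas phase, with a barrier measured from the complex of the two partners. Also, the bond orders are of Wiberg's kind, in the IAO basis.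

Let us walk along the path. Take the two gaps, C6-C4 and O9-C1: at 2% of the stretch of the path in which the bonds change, the electronic energy at B3LYP-D3(BJ)/def2-SVP in the gas phase is 6.7 kcal/mol above the complex of the two partners, with C6-C4 at 2.71 Å (bond order 0.05), O9-C1 at 2.41 Å (0.08).

Where does the transition state lie? The transition state lies at 41% of the stretch of the path in which the bonds change.

How high is it? The climb comes out as a 15.7 kcal/mol barrier above the complex of the two partners, in electronic energy at B3LYP-D3(BJ)/def2-SVP in the gas phase. Beside it stands an 18.9 kcal/mol barrier above the complex of the two partners, in electronic energy at ωB97M-V/def2-TZVP//B3LYP-D3(BJ)/def2-SVP in the gas phase.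

How far have the two forming bonds come at that point? At the transition state the two forming bonds stand, on average, at 33% of their change in bond order; under 40% counts as early and over 60% as late, so it is early; the per cent of the stretch measures something else, the place on the way.

Which of the two has come further there? At the transition state, O9-C1 and C6-C4 are about equally far along.

And along the path, do C6-C4 and O9-C1 change together or one after the other? Along the path O9-C1 and C6-C4 change together.

At what point is each of them half changed? O9-C1 is half changed at 53% of the stretch of the path in which the bonds change, and C6-C4 is half changed at 54% of that stretch.

Now go back to the same two atom pairs, C6-C4 and O9-C1, and read them once more: at 50% of the stretch of the path in which the bonds change, the electronic energy at B3LYP-D3(BJ)/def2-SVP in the gas phase is 14.6 kcal/mol above the complex of the two partners, with C6-C4 at 2.12 Å (bond order 0.44), O9-C1 at 1.91 Å (0.50).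

The path goes on beyond the point at 50% of that stretch: the energy there is still 58.2 kcal/mol above the minimum at the product end of the path. The step as a whole carries a reaction energy of -43.6 kcal/mol between the minima at the two ends of the path, in electronic energy at B3LYP-D3(BJ)/def2-SVP in the gas phase.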